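How high is the barrier of this step, and how far does that number differ from one level of theory to another?

Let us begin with the ring of atoms in which the bonds change, and for that we need the reaction as drawn: `FC(F)(F)[C:7]([O:8][C@@H:3](c1ccncc1)[CH:4]=[CH2:9])=[NH:5]>>FC(F)(F)[C:7](=[O:8])[NH:5][CH2:9]/[CH:4]=[CH:3]\c1ccncc1`. Read along the left side. N5 is double-bonded to C7. C7 carries the trifluoromethyl group and is joined through O8 to C3. C3 bears the pyridine ring and is joined to C4, which is double-bonded to the end carbon C9. Now read the right side. N5-C9 forms and O8-C3 breaks. C7-O8 rises to a double bond and C3-C4 rises to a double bond, while N5-C7 drops to a single bond and C4-C9 drops to a single bond. At the saddle point the reacting atoms N5, C7, O8, C3, C4 and C9 form a ring of six atoms, and its shape is a chair. As drawn, from left to right, this step is a [3,3]-sigmatropic rearrangement of an allylic imidate to an amide (the Overman type).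

The saddle point and the minima on both sides were optimised at B3LYP-D3(BJ)/def2-SVP. Each further level is a single point on those structures. Four questions lie open. What is the barrier at the geometry's own level? What do the other levels give on the same structures? What reaction energy goes with each level? And how far does each barrier stand from the first one?

The level is B3LYP-D3(BJ)/def2-SVP in the gas phase, the energies are given in electronic energy and a barrier is counted from the reactant at its lowest located minimum, unless something else is named. For the step as drawn, the calculation gives a 30.5 kcal/mol barrier at B3LYP-D3(BJ)/def2-SVP in the gas phase, in electronic energy, above the reactant at its lowest located minimum. A single point on the same structures yields a 38.0 kcal/mol barrier at ωB97X-D/def2-SVP//B3LYP-D3(BJ)/def2-SVP in the gas phase, in electronic energy, above the reactant at its lowest located minimum. With the basis set changed, the next single point yields a 37.2 kcal/mol barrier at ωB97X-D/def2-TZVP//B3LYP-D3(BJ)/def2-SVP in the gas phase, in electronic energy, above the reactant at its lowest located minimum. One more level on these structures, with that same basis set and another functional, gives a 38.6 kcal/mol barrier at M06-2X/def2-TZVP//B3LYP-D3(BJ)/def2-SVP in the gas phase, in electronic energy, above the reactant at its lowest located minimum.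

Now the reaction energies, in the same order of levels. The step from reactant to product comes out with a -20.9 kcal/mol reaction energy at B3LYP-D3(BJ)/def2-SVP in the gas phase, in electronic energy, between the reactant and the product, each at its lowest located minimum, and the first single point has a -21.8 kcal/mol reaction energy at ωB97X-D/def2-SVP//B3LYP-D3(BJ)/def2-SVP in the gas phase, in electronic energy, between the reactant and the product, each at its lowest located minimum. The remaining two levels carry a -19.3 kcal/mol reaction energy at ωB97X-D/def2-TZVP//B3LYP-D3(BJ)/def2-SVP in the gas phase, in electronic energy, between the reactant and the product, each at its lowest located minimum and a -16.6 kcal/mol reaction energy at M06-2X/def2-TZVP//B3LYP-D3(BJ)/def2-SVP in the gas phase, in electronic energy, between the reactant and the product, each at its lowest located minimum.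

Back to the barrier, each level now set against the geometry's own. For the first single point, from B3LYP-D3(BJ)/def2-SVP to ωB97X-D/def2-SVP//B3LYP-D3(BJ)/def2-SVP the barrier, counted from the reactant at its lowest located minimum, rises by 7.5 kcal/mol; both barriers are in electronic energy in the gas phase. With the basis set changed, from B3LYP-D3(BJ)/def2-SVP to ωB97X-D/def2-TZVP//B3LYP-D3(BJ)/def2-SVP the barrier, counted from the reactant at its lowest located minimum, rises by 6.7 kcal/mol; both barriers are in electronic energy in the gas phase. For the remaining level, from B3LYP-D3(BJ)/def2-SVP to M06-2X/def2-TZVP//B3LYP-D3(BJ)/def2-SVP the barrier, counted from the reactant at its lowest located minimum, rises by 8.1 kcal/mol; both barriers are in electronic energy in the gas phase.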